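What sits on the atoms that have to react? The first molecule is `C/[CH:9]=[N+:6](/C)[O-:2]`. Its carbon C9 bears one methyl group and one hydrogen and is double-bonded to N6. N6 carries a second methyl group and O2, with a formal positive charge on N6 and a formal negative charge on O2. The two ends of this three-atom unit are therefore C9, with its methyl group, and O2, with no substituent at all. The second molecule is `CC(C)[C:4]#[C:7]C`. Its triple bond joins C4, which bears an isopropyl group, to C7, which bears a methyl group.

What has to be settled next is the pairing. The two ends of the alkyne carry different groups, and each can meet either end of the first molecule, which gives two ways to close a ring. Path 2 is drawn as `C/[CH:9]=[N+:6](/C)[O-:2].CC(C)[C:4]#[C:7]C>>CC(C)[C:4]1=[C:7](C)[O:2][N:6](C)[C@H:9]1C`. Here C9-C4 forms and O2-C7 forms. Path 1 is drawn as `C/[CH:9]=[N+:6](/C)[O-:2].CC(C)[C:4]#[C:7]C>>CC(C)[C:4]1=[C:7](C)[C@H:9](C)[N:6](C)[O:2]1`. Here C9-C7 forms and O2-C4 forms. C9-N6 drops to a single bond and C4-C7 drops to a double bond on both paths. Each product is a five-membered ring, and the two products differ in which alkyne carbon stands next to the ring oxygen.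

What could be told from the structures alone? The forecaster reasoned that two plain alkyl groups would leave the alkyne nearly balanced electronically. The forecaster judged that the groups at the forming bonds would then decide. On path 2 the methyl-bearing C9 would have to bond to the isopropyl-bearing C4, and the forecaster thought that the groups would collide there. On path 1 C4 would meet the slim oxygen end instead, while C9 would pair with the methyl-bearing C7. The forecaster reasoned that the weak electronic bias would point the same way. The forecaster expected that path 1 would have the lower barrier.

For the energies from here on, unless the sentence names something else, read every energy as electronic energy at ωB97M-V/def2-TZVP on geometries from B3LYP-D3(BJ)/def2-SVP in the gas phase and every barrier as measured from the separated molecules. On the two barriers, the blind forecast that path 1 would have the lower barrier does not hold: the barrier in electronic energy above the separated molecules at ωB97M-V/def2-TZVP//B3LYP-D3(BJ)/def2-SVP in the gas phase on path 2, 15.9 kcal/mol, and that on path 1, 16.2 kcal/mol, are about the same.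

How far apart do they lie, exactly? The barrier in electronic energy above the separated molecules at ωB97M-V/def2-TZVP//B3LYP-D3(BJ)/def2-SVP in the gas phase of path 1 and that of path 2 lie 0.3 kcal/mol apart, which counts as about the same. What can be said of the two paths at this gap? Path 2 and path 1 lie too close to name a winner.

The barriers alone leave the saddle points unseen, so what do those look like? On each path the reacting atoms form a ring of five atoms at the transition state. To ask how far the new bonds have come, a yardstick is needed first: by bond order is meant the Wiberg bond order in the IAO basis, at B3LYP-D3(BJ)/def2-SVP. In the computed saddle point of the first pairing, C9-C4 stands at 34% of its change in bond order at the transition state of path 2, and O2-C7 stands at 28% of its change in bond order. Turning to the other pairing, C9-C7 stands at 34% of its change in bond order at the transition state of path 1, and O2-C4 stands at 28% of its change in bond order.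

Is there anything in these shares that separates the two saddle points? The two paths are about the same in the mean share of their change in bond order that the two forming bonds have made and the synchronicity, all at the transition state. And where on the reaction coordinate do they stand? The transition state is early in both paths.

That leaves the end points of the two paths. Can the products tell them apart? In the calculation, the reaction energy in electronic energy between the separate, relaxed molecules of the two sides at ωB97M-V/def2-TZVP//B3LYP-D3(BJ)/def2-SVP in the gas phase on path 2, -47.1 kcal/mol, and that on path 1, -48.0 kcal/mol, are about the same.

One last check remains for a sceptic. What do the barriers look like with the method that supplied the geometries? The barrier in electronic energy above the separated molecules at B3LYP-D3(BJ)/def2-SVP in the gas phase on path 2, 10.8 kcal/mol, and that on path 1, 11.0 kcal/mol, are about the same.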